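A: The forecaster saw the structures, the bonds that change, the level, the medium and what was asked. It saw no number of the calculation, neither an energy nor a distance.
B: Then begin where it began. What is drawn?
A: The step as drawn is `C[SiH:9](C)[CH2:7][C:3](c1ccc(Br)cc1)=[O:6]>>C[SiH:9](C)[O:6][C:3](c1ccc(Br)cc1)=[CH2:7]`.
B: And what kind of step is that?
A: The step drawn here, read from left to right, is a 1,3-shift of a silyl group from carbon to oxygen.
B: Read the left side for me.
A: Si9 carries two methyl groups and a hydrogen, and it is bound to the methylene carbon C7. C7 is joined to C3, the carbonyl carbon. C3 also bears an aryl ring with a bromine in the para position, and O6 is the carbonyl oxygen.
B: And the right side?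
A: O6 now bridges C3 and Si9, and Si9 keeps its two methyl groups and its hydrogen. C7 is a methylene end, and C3 still bears the aryl ring. Si9-O6 forms and Si9-C7 breaks. C3-O6 drops to a single bond and C7-C3 rises to a double bond.
B: Before any number, keep to what could be argued from the drawing. What would somebody expect from it?
A: The forecaster pictured one cyclic movement through Si9, C7, C3 and O6. It reasoned that a five-coordinate silicon would hold both the departing carbon and the arriving oxygen. The forecaster assumed that silicon would tolerate this arrangement well. It expected the shift to need no ionic intermediate.
B: What did that mean for the height of the barrier?
A: The forecaster judged that the cyclic arrangement would be the costly part of the step. It expected the hydrogen on silicon to ease the approach of oxygen. The aryl ring and the para bromine should lower the barrier slightly. From these considerations it guessed a figure for the barrier.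
B: And the geometry at the saddle point?
A: The forecaster expected Si9-C7 to be clearly stretched. It expected Si9-O6 to be largely made by then. It guessed a figure for each of the two lengths. The forecaster reasoned that the strong bond to oxygen would make the step clearly downhill, and it concluded that the transition state would sit near the middle of the path.
B: Now the calculation, starting with the bond that breaks.
A: The optimised structures have Si9-C7 at 1.92 Å at the reactant end of the path and then Si9-C7 at 2.28 Å at the transition state. The forecast of 2.25 Å for Si9-C7 was 0.03 Å too short, which counts as a hit.
B: The bond that forms?
A: The path ends with Si9-O6 at 1.69 Å at the product end of the path, and it passes through Si9-O6 at 1.96 Å at the transition state. The forecast of 2.00 Å for Si9-O6 was 0.04 Å too long, which counts as a hit.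
B: How high is the climb to that structure?
A: For the energies, unless something else is named, an energy here is an electronic energy at ωB97X-D/def2-TZVP on geometries from B3LYP-D3(BJ)/def2-SVP in the gas phase, and a barrier is counted from the minimum at the reactant end of the path. The transition state stands at a barrier of 33.1 kcal/mol in electronic energy above the minimum at the reactant end of the path at ωB97X-D/def2-TZVP//B3LYP-D3(BJ)/def2-SVP in the gas phase. The blind forecast of 30.0 kcal/mol for the barrier in electronic energy above the minimum at the reactant end of the path at ωB97X-D/def2-TZVP//B3LYP-D3(BJ)/def2-SVP in the gas phase was 3.1 kcal/mol too low.
B: And the other end of the path?
A: Computed, the step has a -5.7 kcal/mol reaction energy in electronic energy between the minima at the two ends of the path at ωB97X-D/def2-TZVP//B3LYP-D3(BJ)/def2-SVP in the gas phase.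
B: Does the path stop anywhere on the way?
A: The path has a single stage.
B: What happens to the charges on the atoms involved?
A: Bond orders are Wiberg bond orders in the IAO basis and charges are IAO charges, at B3LYP-D3(BJ)/def2-SVP. Si9 shows a charge of 0.97 e on Si9 at the reactant end of the path and then a charge of 1.06 e on Si9 at the transition state. O6 shows a charge of -0.43 e on O6 at the reactant end of the path and then a charge of -0.52 e on O6 at the transition state. C7 shows a charge of -0.57 e on C7 at the reactant end of the path and then a charge of -0.53 e on C7 at the transition state.
B: Now the look of the transition state. How far have the bonds come?
A: The calculation has an Si9-O6 bond order of 0.42 and an Si9-C7 bond order of 0.38. Si9-O6 has covered 55% of the way to its product bond order, and Si9-C7 has covered 55% of the way to its product bond order. The bonds around C3 carry a C7-C3 bond order of 1.35 and a C3-O6 bond order of 1.34. Si9-O6 and Si9-C7 are about equally far along at the transition state. The blind forecast that the transition state would be central holds: the saddle point is central.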